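I start with the drawing: `C/[N:3]=[CH:5]/C.C=[CH:9][NH:6]C>>C=[CH:9][N:3](C)[C@H:5](C)[NH:6]C`. N3 carries a methyl group. C5 carries a methyl group and a hydrogen. N6 carries a methyl group and a hydrogen as well. C9 is the inner carbon of a vinyl group, and it sits on N6. Now I compare the two sides. N6-C5 forms. C9-N3 forms. N6-C9 breaks. C5-N3 drops to a single bond. On the right the vinyl group sits on N3, and N6 sits on C5. N6, C5, N3 and C9 make a ring of four atoms at the transition state.

The forecaster judged the barrier from the poor orbital overlap of a four-centre shift. It reasoned that the lone pair on N6 would attack C5 first. The forecaster thought this attack would be the cheap, polar part. It expected the capture of C9 by N3 to be the expensive event, and it reasoned that this event would define the saddle. The forecaster concluded that the transition state would be late. The path should run in two stages: an addition-like stage, then the vinyl migration.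

I fix my terms before any number. The level is B3LYP-D3(BJ)/def2-SVP in the gas phase and the energies are given in electronic energy, unless something else is named; a barrier is counted from the complex of the two partners. By bond order is meant the Wiberg bond order in the IAO basis, by charge the IAO charge. Where do N6-C5, C9-N3 and N6-C9 stand at the start of the stretch? At 2% of the stretch of the path in which the bonds change the electronic energy at B3LYP-D3(BJ)/def2-SVP in the gas phase is 25.9 kcal/mol above the complex of the two partners, with N6-C5 at 2.26 Å (bond order 0.09), C9-N3 at 2.58 Å (0.01), N6-C9 at 1.39 Å (1.12). Where does the transition state lie? The transition state comes at 52% of the stretch of the path in which the bonds change. I read the same three bonds at that point. At 52% of the stretch of the path in which the bonds change the electronic energy at B3LYP-D3(BJ)/def2-SVP in the gas phase is 70.2 kcal/mol above the complex of the two partners, with N6-C5 at 1.56 Å (bond order 0.83), C9-N3 at 1.89 Å (0.49), N6-C9 at 1.59 Å (0.79). At 52% of that stretch the path is not yet at its end: the energy there lies 69.7 kcal/mol above the minimum at the product end of the path. The calculation gives a 0.5 kcal/mol reaction energy in electronic energy between the minima at the two ends of the path at B3LYP-D3(BJ)/def2-SVP in the gas phase.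

How high is the saddle? Here I find a barrier in electronic energy above the complex of the two partners at B3LYP-D3(BJ)/def2-SVP in the gas phase that comes to 70.2 kcal/mol. The second level brings a barrier in electronic energy above the complex of the two partners at ωB97M-V/def2-TZVP//B3LYP-D3(BJ)/def2-SVP in the gas phase that comes to 67.2 kcal/mol. On the height, the blind forecast of 40.0 kcal/mol for the barrier in electronic energy above the complex of the two partners at B3LYP-D3(BJ)/def2-SVP in the gas phase lies 30.2 kcal/mol under the calculated value. For the place of the saddle, the blind forecast that the transition state would be late does not hold: judged by how far the bond changes have come, the transition state is central.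

I compare the bonds at the saddle. N6-C5 is further along than C9-N3 at the transition state. At the transition state, N6-C9 is less advanced than N6-C5. Do the bonds change together or one after the other? Along the path N6-C5 changes before N6-C9. How far along the stretch does each bond get to its midpoint? N6-C5 is half changed at 32% of the stretch of the path in which the bonds change; C9-N3 is half changed at 56% of that stretch; N6-C9 is half changed at 62% of that stretch. On the sequence, the blind forecast that N6-C5 would change before C9-N3 along the path holds: along the path C9-N3 lags behind N6-C5. For the shape of the path, the forecast that the path would run in two stages does not hold: along the path the bonds change in one stage.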